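How far apart do two calculations put the barrier of this one step, and what do I allow for on a next step of its kind?

Start with what the drawing puts on the reacting atoms: `CC(=O)[CH:8]=[N+:7]=[N-:3].C[N:1]=[CH2:9]>>CC(=O)[C@H:8]1[N:7]=[N:3][N:1](C)[CH2:9]1`. As drawn, from left to right, this step is a 1,3-dipolar cycloaddition of a diazo compound to an imine.

Take the diazo compound. Its carbon C8 carries an acetyl group and one hydrogen, and a double bond joins it to N7. N7 is the middle nitrogen of the chain, with a formal plus charge, and N3 at the end of the chain holds a formal minus charge. Neither nitrogen carries a substituent.

Now the imine. C9 is a methylene end, with two hydrogens and a double bond to N1. N1 carries a methyl group, the one substituent on this molecule. So the two reacting carbons differ as drawn: C8 has the acetyl group, and C9 has hydrogens alone.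

Now pair the ends. The carbon of the diazo compound meets the carbon of the imine, and the terminal nitrogen meets the imine nitrogen. Two bonds form: C8-C9 and N3-N1. No bond breaks, and every atom of both molecules stands in the product. C8-N7 drops to a single bond, and C9-N1 drops to a single bond. N7-N3 is drawn as a double bond on both sides of the arrow. The formal charges on N7 and N3 are gone from the product.

What is new in the product is a five-membered ring of two carbons and three nitrogens, closed by those two new bonds. C8 now bears the acetyl group, a hydrogen, N7 and C9, and the drawing gives it a defined configuration. N1 now bears the methyl group, C9 and N3.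

The geometries come from B3LYP-D3(BJ)/def2-SVP; the barriers, electronic energies in the gas phase, count from the separated molecules. +2.9 kcal/mol: by so much this step's barrier moves from B3LYP-D3(BJ)/def2-SVP, 19.8 kcal/mol, to B3LYP-D3(BJ)/def2-TZVP, 22.7 kcal/mol. That move has a median of +3.2 kcal/mol in its class (46 steps computed alike) and runs from +2.3 kcal/mol to +4.9 kcal/mol in eight of ten: this step lies inside that span. The barrier at B3LYP-D3(BJ)/def2-SVP with the class's median added came within 1.7 kcal/mol of the barrier at B3LYP-D3(BJ)/def2-TZVP in eight of ten or more of these steps: allow for as much on a next step of the class. On this step itself 19.8 kcal/mol with the median added gives 23.0 kcal/mol, 0.3 kcal/mol from the 22.7 kcal/mol at B3LYP-D3(BJ)/def2-TZVP: within that allowance; taken as it is, the barrier at B3LYP-D3(BJ)/def2-SVP misses that at B3LYP-D3(BJ)/def2-TZVP by 2.9 kcal/mol; this step is itself among the 46 steps counted.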